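I begin with the reactant, `O=[C:6]1[CH2:3]/[C:4](=C\c2ccoc2)[O:9]1`. C6 carries a carbonyl oxygen and is bonded to O9. C3 is a bare methylene between C6 and C4. C4 is doubly bonded to a carbon outside the ring, and that carbon carries the furan ring. The ring has four members. I write the whole step down: `O=[C:6]1[CH2:3]/[C:4](=C\c2ccoc2)[O:9]1>>O=[C:6]=[CH2:3].C(c1ccoc1)=[C:4]=[O:9]`. Two bonds break: C3-C4 and C6-O9. C3-C6 rises to a double bond. O9-C4 rises to a double bond. The furan ring leaves with C4 and O9.

As drawn, from left to right, this step is a [2+2] cycloreversion of a 4-alkylidene beta-lactone to two ketenes.

From the structures the forecaster expected an uphill step. It reasoned that the step would trade two ring bonds for two pi bonds in cumulated systems. It thought that ketenes would be weakly stabilized species. It argued that the furan ring would give the new ketene some stabilization. The forecaster expected the barrier to lie above the reaction energy. It reasoned that the furan ring would lower that barrier.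

Now I fix my zero. Barriers are counted from the reactant at its lowest located minimum; unless something else is named they are given in electronic energy, in the gas phase, at ωB97M-V/def2-TZVP//B3LYP-D3(BJ)/def2-SVP. The calculation gives a barrier of 50.5 kcal/mol in electronic energy above the reactant at its lowest located minimum at ωB97M-V/def2-TZVP//B3LYP-D3(BJ)/def2-SVP in the gas phase. As for the height, the blind forecast of 47.0 kcal/mol for the barrier in electronic energy above the reactant at its lowest located minimum at ωB97M-V/def2-TZVP//B3LYP-D3(BJ)/def2-SVP in the gas phase came out 3.5 kcal/mol too low.

I walk through the kinds of energy. Zero-point energy comes first, and I write down a barrier of 47.4 kcal/mol in electronic energy with zero-point energy above the reactant at its lowest located minimum at ωB97M-V/def2-TZVP//B3LYP-D3(BJ)/def2-SVP in the gas phase. Enthalpy is my next stop. The enthalpy of activation is the heat content of the saddle point minus that of the reactant, with zero-point and thermal terms included. For this step I note a barrier of 47.8 kcal/mol in enthalpy above the reactant at its lowest located minimum at ωB97M-V/def2-TZVP//B3LYP-D3(BJ)/def2-SVP in the gas phase. Free energy brings a barrier of 46.9 kcal/mol in free energy (harmonic, 1 atm) above the reactant at its lowest located minimum at ωB97M-V/def2-TZVP//B3LYP-D3(BJ)/def2-SVP in the gas phase. Changing the standard state gives a barrier of 46.9 kcal/mol in free energy (harmonic, 1 M) above the reactant at its lowest located minimum at ωB97M-V/def2-TZVP//B3LYP-D3(BJ)/def2-SVP in the gas phase. I treat the low modes differently and get a barrier of 47.0 kcal/mol in free energy (low modes after Grimme, 1 atm) above the reactant at its lowest located minimum at ωB97M-V/def2-TZVP//B3LYP-D3(BJ)/def2-SVP in the gas phase. With the standard state changed again, I have a barrier of 47.0 kcal/mol in free energy (low modes after Grimme, 1 M) above the reactant at its lowest located minimum at ωB97M-V/def2-TZVP//B3LYP-D3(BJ)/def2-SVP in the gas phase.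

Now I keep the geometries and change the method. With the saddle point and the minima on both sides kept as optimised at B3LYP-D3(BJ)/def2-SVP, the barrier in electronic energy above the reactant at its lowest located minimum in the gas phase comes to 49.2 kcal/mol at B3LYP-D3(BJ)/def2-SVP, 54.9 kcal/mol at M06-2X/6-31G(d), 55.2 kcal/mol at ωB97X-D/def2-SVP, 50.8 kcal/mol at ωB97X-D/def2-TZVP and 50.5 kcal/mol at ωB97M-V/def2-TZVP. I measure each method against the one that made the geometry. To begin, in electronic energy in the gas phase, the change from B3LYP-D3(BJ)/def2-SVP to M06-2X/6-31G(d)//B3LYP-D3(BJ)/def2-SVP raises the barrier, counted from the reactant at its lowest located minimum, by 5.7 kcal/mol. Next, in electronic energy in the gas phase, the change from B3LYP-D3(BJ)/def2-SVP to ωB97X-D/def2-SVP//B3LYP-D3(BJ)/def2-SVP raises the barrier, counted from the reactant at its lowest located minimum, by 6.0 kcal/mol. Then, in electronic energy in the gas phase, the change from B3LYP-D3(BJ)/def2-SVP to ωB97X-D/def2-TZVP//B3LYP-D3(BJ)/def2-SVP raises the barrier, counted from the reactant at its lowest located minimum, by 1.6 kcal/mol.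

Continuum solvent is my final variation. Here, going from the gas phase to a conductor-like polarizable continuum model of acetonitrile at B3LYP-D3(BJ)/def2-SVP, in electronic energy, lowers the barrier, counted from the reactant at its lowest located minimum, by 5.0 kcal/mol. The second model of that solvent tells me that going from the gas phase to the SMD (solvation model based on density) continuum model of acetonitrile at B3LYP-D3(BJ)/def2-SVP, in electronic energy, lowers the barrier, counted from the reactant at its lowest located minimum, by 4.6 kcal/mol. I switch solvent, and going from the gas phase to a conductor-like polarizable continuum model of toluene at B3LYP-D3(BJ)/def2-SVP, in electronic energy, lowers the barrier, counted from the reactant at its lowest located minimum, by 2.6 kcal/mol. My final shift is this: going from the gas phase to the SMD (solvation model based on density) continuum model of toluene at B3LYP-D3(BJ)/def2-SVP, in electronic energy, lowers the barrier, counted from the reactant at its lowest located minimum, by 1.6 kcal/mol.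

Where does the step lead? The path ends at a reaction energy of 25.1 kcal/mol in electronic energy between the minima at the two ends of the path at ωB97M-V/def2-TZVP//B3LYP-D3(BJ)/def2-SVP in the gas phase. The geometry's own method has a reaction energy of 24.4 kcal/mol in electronic energy between the minima at the two ends of the path at B3LYP-D3(BJ)/def2-SVP in the gas phase. The two ketenes, apart, stand at a reaction energy of 29.2 kcal/mol in electronic energy between the separate, relaxed molecules of the two sides at ωB97M-V/def2-TZVP//B3LYP-D3(BJ)/def2-SVP in the gas phase. The blind forecast of 21.0 kcal/mol for the reaction energy in electronic energy between the separate, relaxed molecules of the two sides at ωB97M-V/def2-TZVP//B3LYP-D3(BJ)/def2-SVP in the gas phase came out 8.2 kcal/mol too low.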